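Start with what sits on the reacting atoms in the drawing: `FC(F)(F)c1ccc(-[c:9]2[n:11][n:5][cH:8][n:10][n:3]2)cc1.CO[C:6]#[CH:4]>>CO[C:6]1=[CH:4][C@@:9]2(c3ccc(C(F)(F)F)cc3)[N:11]=[N:5][C@@H:8]1[N:10]=[N:3]2`. As drawn, from left to right, this step is a Diels-Alder reaction of an azine with an alkyne.

The azine is a six-membered ring of four nitrogens and two carbons, running C9, N11, N5, C8, N10, N3 and back to C9. Its two carbons stand opposite each other, and both react. C9 bears a benzene ring, which carries a trifluoromethyl group para to C9. C8 bears a hydrogen. Each of these carbons has two ring nitrogens as neighbours: N3 and N11 on C9, N5 and N10 on C8. In the alkyne, C6 bears a methoxy group through its oxygen, and C4, the other end of the triple bond, bears a hydrogen.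

The drawing pairs C4 with C9 and C6 with C8. Two bonds form, C9-C4 and C8-C6. The triple bond C4-C6 drops to a double bond. In the azine ring, C9-N3, C9-N11, N5-C8 and N10-C8 each drop to a single bond, while N3-N10 and N11-N5 each rise to a double bond.

The product is bicyclic, with C9 and C8 as bridgeheads linked by three bridges of two atoms each. C9 now has four single bonds, to the benzene ring, C4, N3 and N11. C8 has four as well, to its hydrogen, C6, N5 and N10.

In this class two molecules meet at the saddle point; its barriers here are measured from the separated molecules, at B3LYP-D3(BJ)/def2-SVP, on that level's own geometries and harmonic frequencies, each gas ideal at 1 atm, 298.15 K. The Gibbs free energy of activation is the electronic barrier plus the changes in zero-point energy and thermal enthalpy, plus the entropy term, which is minus the temperature times the change in entropy. The correction of +13.6 kcal/mol carries this step's electronic barrier, 12.6 kcal/mol, to the barrier in free energy, 26.2 kcal/mol. At the saddle point the two partners travel and tumble as one body; the free motion that is lost shows in the entropy term, +13.5 kcal/mol by itself. Over 182 counted steps of the class: a median correction of +14.5 kcal/mol, +12.5 kcal/mol to +16.4 kcal/mol for four in five; this step's correction lies inside that range. An estimate for a further step of the class: its electronic barrier and 14.5 kcal/mol on top, give or take 2.0 kcal/mol; at least four counted steps in five bear that out. Here: 12.6 kcal/mol plus 14.5 kcal/mol makes 27.1 kcal/mol, against 26.2 kcal/mol computed: 0.9 kcal/mol apart, inside the margin.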